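The bonds to be made in `FC(F)(F)[C:2]([CH:1]=[CH2:7])=[CH2:6].N#C[C:8]#[C:3]C#N>>N#C[C:8]1=[C:3](C#N)[CH2:6][C:2](C(F)(F)F)=[CH:1][CH2:7]1` are C7-C8 and C6-C3; no pair of atoms loses its bond outright. As drawn, from left to right, this step is a Diels-Alder reaction with an alkyne as the dienophile. On the left stand two molecules. One is an open-chain diene of four carbons, C7, C1, C2 and C6, with the double bonds C7-C1 and C2-C6 joined through the single bond C1-C2. C7 and C6 are its two methylene ends, C1 carries one hydrogen, and C2 carries a trifluoromethyl group. The other is an alkyne with the triple bond C8-C3 and a cyano group on each of C8 and C3; it has no hydrogen atom. On the right stands one molecule, a ring of six carbon atoms, in the sequence C7, C8, C3, C6, C2, C1. C7-C1 drops to a single bond, as does C2-C6, and C1-C2 rises to a double bond. C8-C3 is a double bond in the ring. C7 and C6 are ring methylene carbons, C7 bonded to C8 and C6 bonded to C3. The ring has one double bond carrying the trifluoromethyl group at C2 and a second one carrying the two cyano groups. The energies are electronic, in the gas phase; by reaction energy is meant the difference between the separate, relaxed molecules of the two sides; the two levels differ in how the energy is computed, not in the structures: the geometries are those of B3LYP-D3(BJ)/def2-SVP. This step's reaction energy is -68.4 kcal/mol at M06-2X/def2-TZVP and -72.3 kcal/mol at ωB97M-V/def2-TZVP; the shift is -3.9 kcal/mol. In this class, with 121 steps counted, the shift has a median of -4.1 kcal/mol, eight of ten from -5.1 kcal/mol to -3.3 kcal/mol; this step, one of those counted, lies inside that span. For a further step of this class, the class's rule gives that step's reaction energy at ωB97M-V/def2-TZVP as the one at M06-2X/def2-TZVP less 4.1 kcal/mol, give or take 1.0 kcal/mol (how far that span reaches from its median); that margin is on the change of level alone. Applied to this step, the rule turns -68.4 kcal/mol into -72.5 kcal/mol (less 4.1 kcal/mol), against -72.3 kcal/mol at ωB97M-V/def2-TZVP; the difference, 0.2 kcal/mol, is inside the margin.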